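A: Take the two reactions as drawn, `c1c(C2CC2)[c:6]([O:1][CH2:9][CH:4]=[CH2:5])[cH:3][cH:8][cH:7]1>>C1=C(C2CC2)[C:6](=[O:1])[C@@H:3]([CH2:5][CH:4]=[CH2:9])[CH:8]=[CH:7]1` for the cyclopropyl member and `CC(=O)Nc1c[cH:7][cH:8][cH:3][c:6]1[O:1][CH2:9][CH:4]=[CH2:5]>>CC(=O)NC1=C[CH:7]=[CH:8][C@@H:3]([CH2:5][CH:4]=[CH2:9])[C:6]1=[O:1]` for the acetamido member. In both, O1 sits on ring carbon C6 and carries the allyl chain C9, C4, C5. C6 has two ring neighbours. One is C3, which bears only hydrogen. The other is an unlabelled carbon, and that carbon bears the varied group.

B: So the group sits on no reacting atom, but next to C6. What has to change?

A: C3-C5 forms and O1-C9 breaks in the same step. C6-O1 rises to a double bond, C9-C4 rises to a double bond, and C4-C5 drops to a single bond.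

B: What would one expect from the structures alone?

A: The forecaster reasoned that neither group would lie in the path of the migrating allyl fragment. It pictured the hydrogen on the acetamido nitrogen pointing at O1. The forecaster reasoned that O1 would gain carbonyl character at the transition state. It thought O1 would then attract that hydrogen more strongly than in the reactant. The cyclopropyl group should offer no such contact. The forecaster reasoned that the reactant would keep part of that interaction. It expected the acetamido member to have the lower barrier, and it guessed a figure for the gap.

The level is ωB97M-V/def2-TZVP//B3LYP-D3(BJ)/def2-SVP in the gas phase, the energies are given in electronic energy and a barrier is counted from the reactant at its lowest located minimum, unless something else is named. For the ordering of the pair, the blind forecast that the acetamido member would have the lower barrier holds: the barrier in electronic energy above the reactant at its lowest located minimum at ωB97M-V/def2-TZVP//B3LYP-D3(BJ)/def2-SVP in the gas phase for the cyclopropyl member, 38.9 kcal/mol, is higher than that for the acetamido member, 36.0 kcal/mol. The blind forecast of 2.0 kcal/mol for the gap by which the acetamido member would lie below the other, both barriers taken in electronic energy above the reactant at its lowest located minimum at ωB97M-V/def2-TZVP//B3LYP-D3(BJ)/def2-SVP in the gas phase, came out 0.9 kcal/mol too small, which counts as a hit.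

B: And the step from one group to the other?

A: Across the pair, the barrier in electronic energy above the reactant at its lowest located minimum at ωB97M-V/def2-TZVP//B3LYP-D3(BJ)/def2-SVP in the gas phase of the cyclopropyl member lies 2.9 kcal/mol above that of the acetamido member.

B: Now the transition states. Bond orders are Wiberg bond orders in the IAO basis, at B3LYP-D3(BJ)/def2-SVP. O1 hangs on C6, the neighbour of the varied group. What of O1-C9 and C3-C5?

A: At the transition state of the cyclopropyl member, O1-C9 is further along than C3-C5, and at the transition state of the acetamido member, O1-C9 is further along than C3-C5. Setting the two side by side, the two members are about the same in the mean share of their change in bond order that the two forming and breaking bonds have made, the share of its change in bond order that C3-C5 has made, the share of its change in bond order that O1-C9 has made and the synchronicity, all at the transition state. Along the path, the transition state is central in both members.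

B: Where does the step end?

A: At the ring carbonyl compounds, with C5 on C3: the reaction energy in electronic energy between the reactant and the product, each at its lowest located minimum at ωB97M-V/def2-TZVP//B3LYP-D3(BJ)/def2-SVP in the gas phase for the cyclopropyl member, 8.2 kcal/mol, is higher than that for the acetamido member, 5.1 kcal/mol.

B: Is there a second pair of barriers to set beside these?

A: Yes, the barrier in electronic energy above the reactant at its lowest located minimum at B3LYP-D3(BJ)/def2-SVP in the gas phase for the cyclopropyl member, 32.4 kcal/mol, is higher than that for the acetamido member, 29.4 kcal/mol.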